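`C[Si:2](C)(C)[C:3](c1cc(F)cc(F)c1)=[O:5]`

Student: What changes in this step, bond by bond, and what sits around the reacting atoms?

Tutor: Let us read the drawing, atom by atom. Three methyl groups sit on Si2, and a difluorophenyl ring sits on C3: `C[Si:2](C)(C)[C:3](c1cc(F)cc(F)c1)=[O:5]>>C[Si:2](C)(C)[O:5][C:3]c1cc(F)cc(F)c1`. As drawn, from left to right, this step is a 1,2-shift of silicon from carbon to oxygen in an acylsilane.

In the reactant, C3 is a carbonyl carbon with three neighbours: Si2, a ring carbon, and O5, which is joined to it by a double bond. O5 has no other partner. Si2 has four carbon neighbours, and C3 is one of them. The ring is six-membered, and its two fluorines stand meta to the ring carbon that bears C3, with a single ring carbon between them.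

Now the bonds. Si2-O5 forms as a new bond. Si2-C3 breaks. C3-O5 drops to a single bond. In the product, O5 is a bridge between Si2 and C3, and C3 is drawn as a carbene carbon, bonded to O5 and the ring and to nothing else.

Every structure stays as optimised in the gas phase; a solvent model changes the energy alone; the barriers told here are electronic energies, all at B3LYP-D3(BJ)/def2-SVP; the zero of every barrier is the reactant at its lowest located minimum. From the gas phase to a conductor-like polarizable continuum model of acetonitrile this step's barrier goes from 36.1 kcal/mol to 37.8 kcal/mol, a shift of +1.7 kcal/mol with the change of medium. With 105 steps of this class counted, this change of medium moves the barrier by +1.0 kcal/mol in the median; +0.2 kcal/mol to +1.7 kcal/mol covers eight of ten steps; this step, itself counted, lies at the upper edge of that span. If a further step of this class is in question, the barrier in the conductor-like model of acetonitrile is estimated as the one in the gas phase plus 1.0 kcal/mol, the margin being 0.8 kcal/mol, the farthest that the span runs from its median; what the margin covers is the shift's spread among the counted steps, not a model's error; with 0.8 kcal/mol of margin on 1.0 kcal/mol, eight cases of ten share the sign of the shift, while its size runs from +0.2 kcal/mol to +1.7 kcal/mol. Taking this step as the case, 36.1 kcal/mol plus 1.0 kcal/mol is 37.1 kcal/mol, while the conductor-like model of acetonitrile gives 37.8 kcal/mol, and that leaves 0.7 kcal/mol, inside the margin; with nothing added the gap would be 1.7 kcal/mol.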